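Start with what the forecaster could see and what it could not. It had the structures, the bonds that change, the level, the medium and the question asked. It had no figure from the calculation: no energy, no length, no charge. So what do the structures offer to someone in that position?

The step as drawn is `CS[C@@:4]1([F:2])C([N+](=O)[O-])=CC=C(F)[CH-:9]1>>CS[c:4]1c([N+](=O)[O-])ccc(F)[cH:9]1.[F-:2]`.

As drawn, from left to right, this step is an elimination step of a nucleophilic aromatic substitution (the halide leaves the sigma complex).

The left-hand structure has a six-membered ring. C4 is a tetrahedral ring carbon that carries the methylthio group and F2. One ring neighbour of C4 bears the nitro group, and the other, C9, bears the formal negative charge. On the right the ring is drawn aromatic, with the methylthio and nitro groups still in place, and F2 stands alone as fluoride. One bond is drawn as breaking: C4-F2.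

Three questions come next. How high is the barrier? How long is C4-F2 at the saddle point? Where does the saddle point stand between its two ends?

For the barrier, the forecaster reasoned that the nitro group would hold the negative charge firmly. It thought that this would raise the cost of pulling the charge back into C4-F2. On the other side, a polar continuum should accommodate the departing fluoride well. The sulfur on C4 could push electron density into the loosening bond and could help the fluorine depart. The forecaster judged that fluoride would leave readily from a tetrahedral carbon that wants to become aromatic. From these points the forecaster reasoned toward a single figure for the barrier. For the length, the forecaster reasoned that C4-F2 would have to stretch before the ring had rearomatized enough to release the charge. For the position, the forecaster argued that the ring would still have to flatten and that the charge would have to migrate from the nitro group back onto carbon. It expected a transition state neither very early nor very late, and so a central one.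

Now the calculation. Is there a saddle point between these two ends at all? The calculation locates one, with a single imaginary frequency of 323i cm-1.

A barrier means something only once its model and its starting point are fixed. Here, unless something else is named, barriers are counted from the minimum at the reactant end of the path and given in free energy (low modes after Grimme, 1 atm), in a conductor-like polarizable continuum model of dimethyl sulfoxide, at ωB97M-V/def2-TZVP//B3LYP-D3(BJ)/ma-def2-SVP (with p functions on hydrogen); the geometries were optimised in that medium too.

Does the continuum matter to this step? Going from the gas phase to a conductor-like polarizable continuum model of dimethyl sulfoxide at B3LYP-D3(BJ)/ma-def2-SVP (with p functions on hydrogen), both on the geometries optimised in a conductor-like polarizable continuum model of dimethyl sulfoxide, in electronic energy, lowers the barrier, counted from the reactant at its lowest located minimum, by 1.9 kcal/mol. The other two media can be set beside that figure. Going from the gas phase to a conductor-like polarizable continuum model of dichloromethane at B3LYP-D3(BJ)/ma-def2-SVP (with p functions on hydrogen), both on the geometries optimised in a conductor-like polarizable continuum model of dimethyl sulfoxide, in electronic energy, lowers the barrier, counted from the reactant at its lowest located minimum, by 1.7 kcal/mol. Going from the gas phase to a conductor-like polarizable continuum model of water at B3LYP-D3(BJ)/ma-def2-SVP (with p functions on hydrogen), both on the geometries optimised in a conductor-like polarizable continuum model of dimethyl sulfoxide, in electronic energy, lowers the barrier, counted from the reactant at its lowest located minimum, by 1.9 kcal/mol.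

And how much does the height depend on the functional and the basis set? On the geometries optimised at B3LYP-D3(BJ)/ma-def2-SVP (with p functions on hydrogen), the saddle point's and those of the minima on both sides, the barrier in free energy (low modes after Grimme, 1 atm) above the minimum at the reactant end of the path in a conductor-like polarizable continuum model of dimethyl sulfoxide comes to 1.1 kcal/mol at B3LYP-D3(BJ)/ma-def2-SVP (with p functions on hydrogen), 1.1 kcal/mol at B3LYP-D3(BJ)/def2-TZVP, 4.7 kcal/mol at M06-2X/def2-TZVP, 2.6 kcal/mol at ωB97X-D/def2-TZVP and 2.8 kcal/mol at ωB97M-V/def2-TZVP. The blind forecast of 10.0 kcal/mol for the barrier in free energy (low modes after Grimme, 1 atm) above the minimum at the reactant end of the path at ωB97M-V/def2-TZVP//B3LYP-D3(BJ)/ma-def2-SVP (with p functions on hydrogen) in a conductor-like polarizable continuum model of dimethyl sulfoxide lies 7.2 kcal/mol over the calculated value.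

What does the step yield overall? For the whole step the calculation has a reaction energy of -10.3 kcal/mol at ωB97M-V/def2-TZVP//B3LYP-D3(BJ)/ma-def2-SVP (with p functions on hydrogen) in a conductor-like polarizable continuum model of dimethyl sulfoxide, in free energy (low modes after Grimme, 1 atm), between the minima at the two ends of the path.

Next comes the geometry of the bond that breaks. The optimised structures have C4-F2 at 1.47 Å at the reactant end of the path and C4-F2 at 1.74 Å at the transition state. The forecast of 1.90 Å for C4-F2 is 0.16 Å longer than the calculated value.

The last question needs a measure of bonding and of charge on the atoms. The bond orders are of Wiberg's kind, in the IAO basis and the charges are IAO charges, at B3LYP-D3(BJ)/ma-def2-SVP (with p functions on hydrogen).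

Begin with the two atoms of the bond that breaks. The fluorine appears as F2 with a charge of -0.40 e at the reactant end of the path and F2 with a charge of -0.60 e at the transition state. Its carbon partner appears as C4 with a charge of 0.21 e at the reactant end of the path and C4 with a charge of 0.12 e at the transition state.

Then the bonds themselves. The saddle structure has a C4-F2 bond order of 0.43 and a C4-C9 bond order of 1.19. C4-F2 stands at 40% of its change in bond order. The blind forecast that the transition state would be central holds: this is a central transition state.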